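`C[N:5]=[N+:3]=[N-:9].CC/[CH:8]=[CH:7]/C=O`

Take the reaction as drawn, and ask what has to be made and broken at N5, C7, N9 and C8: `C[N:5]=[N+:3]=[N-:9].CC/[CH:8]=[CH:7]/C=O>>CC[C@@H:8]1[N:9]=[N:3][N:5](C)[C@H:7]1C=O`. The step drawn here, read from left to right, is a 1,3-dipolar cycloaddition of an azide to an alkene.

What do you have on the left? The azide is methyl azide: a methyl group sits on N5, and the nitrogen chain runs N5, N3, N9, with a formal positive charge on N3 and a formal negative charge on N9. Its partner is a five-carbon aldehyde with a trans double bond between C7 and C8. C7 carries the aldehyde group, C8 carries an ethyl group, and each of the two carries one hydrogen. And on the right? You have one molecule, a triazoline, with no formal charges. Which bonds are new? You count two: N5-C7 and N9-C8. What is gone? N5-N3 drops to a single bond, and C7-C8 drops to a single bond. Walk round the ring of five atoms and you meet C7, N5, N3, N9 and C8, with the one ring double bond between N3 and N9. N5 now has three single bonds: to the methyl carbon, to N3 and to C7. C7 and C8 are both drawn as stereocentres, each with its configuration specified.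

The comparison is of electronic energies in the gas phase; both levels are run on one set of geometries, from B3LYP-D3(BJ)/def2-SVP; reaction energies are differences between the separate, relaxed molecules of the two sides. This step's reaction energy reads -18.1 kcal/mol at B3LYP/def2-SVP and -24.9 kcal/mol at B3LYP-D3(BJ)/def2-SVP: the reaction energy shifts by -6.8 kcal/mol. For this class (636 counted steps), the median shift is -7.5 kcal/mol, with eight of ten between -9.2 kcal/mol and -6.0 kcal/mol; this step, one of those counted, lies inside that span. For a further step in this class, its reaction energy at B3LYP/def2-SVP less 7.5 kcal/mol stands for the one at B3LYP-D3(BJ)/def2-SVP; 1.7 kcal/mol is the margin, that span's farthest reach from its median; the margin tells how well the one level can stand in for the other in this class, not how accurate either is. This step by the rule: -18.1 kcal/mol less 7.5 kcal/mol comes to -25.6 kcal/mol; at B3LYP-D3(BJ)/def2-SVP the calculation gives -24.9 kcal/mol, a gap of 0.7 kcal/mol, inside the margin.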